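`c12[n:7]([n:2]cc1C#N)[c:8](-[n:3]1[n:10]cc([c:5]1[NH2:6])C#N)[cH:4]c(n2)C`

The part that moves here is the bond N3-C8, which joins a pyrazole ring bearing an amino group and a cyano group to a fused pair of rings bearing a methyl group and a second cyano group. Here is the molecule; keep its labels in view: `c12[n:7]([n:2]cc1C#N)[c:8](-[n:3]1[n:10]cc([c:5]1[NH2:6])C#N)[cH:4]c(n2)C`

You spin one ring system about that single bond, and the drawing stays the same at both ends. What kind of step is this? The step is a rotation around the bond linking two aromatic rings, by way of the flat form. Which atoms stand guard at the axis? Of the four atoms beside the axis, C5 bears an amino group, N10 is bare, N7 belongs to a fused ring and C4 bears a hydrogen. And which of them meet on the way? Going through the plane brings C5 past C4 and N10 past N7. Behind both geometries and energies stands OrbMol v2 (a neural network potential).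

A forecaster saw only the drawing and the motion. The forecaster reasoned that the best arrangement placed N10 beside H4 in a mild attractive contact and turned the amino group toward N7, where one amino hydrogen could reach N2 in a hydrogen-bonded ring. The cyano groups, in this view, made the rings electron poor and the amino hydrogen more acidic, which favoured that contact. The start was therefore taken to be this conformer, almost flat, with only a little twist from crowding between the amino group and the fused ring. Turning toward the perpendicular was thought to cost the hydrogen bond, the contact at H4 and the conjugation across N3-C8. The opposite flat form looked poor as well, with the amino group pressing against H4 and the lone pair of N10 facing the N7 and N2 side, and it was expected to relax by twisting. The highest point was therefore placed either near the perpendicular or at that crowded flat form, at about the same height.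

Now turn to the calculation. The potential imitates ωB97M-V with def2-TZVPD. How far do the rings swing? The angle between the two ring planes goes from about 40° in the form it leaves to 6° at the transition state and to about 60° in the form it reaches. On the twist at the start the forecaster said 12°, which is about 28° too narrow. The zero is the starting form, with gas-phase electronic energy. The passage costs a 15.7 kcal/mol barrier. The barrier belongs to a single initial conformer. For the barrier the forecast stood at 9.0 kcal/mol, 6.7 kcal/mol too low. Counted from the start, the final form is 6.3 kcal/mol higher, which leaves 9.4 kcal/mol for the reverse step.

What does the molecule look like at the top? At the saddle point the torsion angle C5-N3-C8-N7 comes to 173°. The angle C5-N3-C8 reads 128° in the transition state, against 130° in the form it leaves and 127° in the form it reaches. What is the tightest contact on each edge? On the edge where C5 faces C4, the closest contact at the saddle point is H6···H4 at 1.94 Å. On the edge where N10 faces N7, the closest contact at the transition state is N10···N2 at 2.66 Å. How far does the amino hydrogen H6 travel? The distance H6···N2 is 2.0 Å in the form it leaves, 5.5 Å in the transition state and 4.2 Å in the form it reaches. The group joined through C5-N6 turns as well. Only this passage was computed, not the one that brings C5 past N7.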